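What can be said before any number is brought in? Start with the chain as drawn, `C/[N:3]=[C:1](N)/[C:8](C)=[CH:2]/O`. N3 carries a methyl group and is doubly bonded to C1. C1 bears an amino group and is joined to C8. C8 bears a methyl group and is doubly bonded to C2. C2 holds a hydroxyl group and one hydrogen. The four atoms N3, C1, C8 and C2 make up the conjugated backbone, and its two ends are N3 and C2.

Which bonds have to change? On path 1 the reaction is `C/[N:3]=[C:1](N)/[C:8](C)=[CH:2]/O>>C[N:3]1[C:1](N)=[C:8](C)[C@@H:2]1O`. The bond C2-N3 forms, and a ring of four atoms closes. C8-C2 drops to a single bond, C1-C8 rises to a double bond, and C1-N3 drops to a single bond. Path 2 has the same list of changing bonds and gives `C[C:8]1=[C:1](N)[N:3](C)[CH:2]1O`, while path 1 gives `C[C:8]1=[C:1](N)[N:3](C)[C@H:2]1O`. Where, then, is the fork? The two product names differ in one thing only: path 1 writes out the configuration at C2, the one stereocentre that is created, and path 2 leaves it open. So there is no real fork: the two paths are one and the same reaction, which gives both enantiomers, and any gap between their numbers comes only from the shapes of the structures computed, not from the hand or stereo mark drawn.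

What would one expect from that alone? The forecaster reasoned that this is one ring closure drawn twice. It reasoned that a transition state leading to one mirror image of the product should have a mirror-image partner of equal energy. The forecaster held that the hydroxyl, amino and methyl groups would act alike on both paths, since they occupy the same positions in both. The only difference it could imagine was a different rotamer of the hydroxyl or amino hydrogens in the located structures. The cost of building the small ring was expected to be paid equally by both paths. The forecaster concluded that neither path should have a meaningful preference.

How far has the new bond come at each saddle point? A convention is needed for that: the bond orders are of Wiberg's kind, in the IAO basis, at B3LYP-D3(BJ)/def2-SVP. By that measure C2-N3 has made 50% of its change in bond order at the transition state of path 1, and C2-N3 has made 50% of its change in bond order at the transition state of path 2. On the place of the saddle point along the way, the transition state is central in both paths.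

How high is the climb, and counted from where? Throughout, energies are given in electronic energy at ωB97M-V/def2-TZVP//B3LYP-D3(BJ)/def2-SVP in the gas phase, unless something else is named, and a barrier is counted from the minimum at the reactant end of the path. On the two barriers: the blind forecast that the two barriers would come out about the same holds: the barrier in electronic energy above the minimum at the reactant end of the path at ωB97M-V/def2-TZVP//B3LYP-D3(BJ)/def2-SVP in the gas phase on path 1, 36.9 kcal/mol, and that on path 2, 37.3 kcal/mol, are about the same. What does the geometry's own method say? There the calculation gives a 36.1 kcal/mol barrier in electronic energy above the minimum at the reactant end of the path at B3LYP-D3(BJ)/def2-SVP in the gas phase on path 1. Beside it stands a 36.7 kcal/mol barrier in electronic energy above the minimum at the reactant end of the path at B3LYP-D3(BJ)/def2-SVP in the gas phase on path 2.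

What does the ring cost once it is closed? According to the calculation, the reaction energy in electronic energy between the minima at the two ends of the path at ωB97M-V/def2-TZVP//B3LYP-D3(BJ)/def2-SVP in the gas phase on path 2, 16.6 kcal/mol, is higher than that on path 1, 15.5 kcal/mol.

Can a winner be named? As the calculation has it, the barrier in electronic energy above the minimum at the reactant end of the path at ωB97M-V/def2-TZVP//B3LYP-D3(BJ)/def2-SVP in the gas phase of path 2 and that of path 1 lie 0.4 kcal/mol apart, which counts as about the same. The verdict is that path 1 and path 2, being one and the same reaction, leave no winner to name.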